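`[CH:2]#[N+:7][CH2-:3].C/[CH:8]=[CH:4]/Sc1ccccc1`

A methyl group sits on C8 and a phenylthio group on C4 of the alkene in `[CH:2]#[N+:7][CH2-:3].C/[CH:8]=[CH:4]/Sc1ccccc1>>C[C@H:8]1[CH2:3][N:7]=[CH:2][C@@H:4]1Sc1ccccc1`. As drawn, from left to right, this step is a 1,3-dipolar cycloaddition of a nitrile ylide to an alkene. The ylide, `[CH:2]#[N+:7][CH2-:3]`, is a chain of three heavy atoms with N7 at its centre, and N7 bears the formal positive charge. C3, a methylene carbon at one end, bears the formal negative charge, and C2, at the other end, holds one hydrogen and is triply bonded to N7. The alkene, `C/[CH:8]=[CH:4]/Sc1ccccc1`, has its double bond between C4 and C8, and each of these two carbons holds one hydrogen. The product, `C[C@H:8]1[CH2:3][N:7]=[CH:2][C@@H:4]1Sc1ccccc1`, is one uncharged molecule built on a five-membered ring that contains one nitrogen atom. Two bonds are new on this side. C2-C4 forms between the carbon of the ylide that holds one hydrogen and the carbon that bears sulfur. C3-C8 forms between the methylene end of the ylide and the carbon that bears the methyl group. C4-C8 drops to a single bond. The triple bond at N7 appears in the product as a carbon-nitrogen double bond, and no bond between two atoms is gone. Both levels are run on one set of geometries, from B3LYP-D3(BJ)/def2-SVP; each reaction energy is taken between the separate, relaxed molecules of the two sides; all energies are electronic energies in the gas phase. From B3LYP-D3(BJ)/def2-SVP to B3LYP-D3(BJ)/def2-TZVP this step's reaction energy goes from -70.1 kcal/mol to -65.1 kcal/mol: a shift of +5.0 kcal/mol. Among the 262 steps counted for this class, the shift has its median at +4.9 kcal/mol; +4.1 kcal/mol to +5.8 kcal/mol holds eight of ten; this step is among those counted and lies inside that span. For a further step of this class, add 4.9 kcal/mol to its reaction energy at B3LYP-D3(BJ)/def2-SVP to estimate the one at B3LYP-D3(BJ)/def2-TZVP, usually to within 0.9 kcal/mol, as far as that span reaches from the median; such a margin covers the move from one level to the other and says nothing of the error left at the second. Worked on this step, -70.1 kcal/mol plus 4.9 kcal/mol makes -65.2 kcal/mol, against -65.1 kcal/mol at B3LYP-D3(BJ)/def2-TZVP; the difference, 0.1 kcal/mol, is inside the margin.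

How often such an estimate holds was counted on some computed cases of the class; for further cases it may hold less often.

With the geometries unchanged, a better level, ωB97M-V/def2-TZVP, gives this step a reaction energy of -76.2 kcal/mol.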